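`C[Si](C)(C)[CH:3]=[N+:6]=[N-:5].[CH:8]#[CH:1]`

The bonds to be made are C3-C8 and N5-C1, in the step `C[Si](C)(C)[CH:3]=[N+:6]=[N-:5].[CH:8]#[CH:1]>>C[Si](C)(C)[C@@H:3]1[N:6]=[N:5][CH:1]=[CH:8]1`. No bond is drawn as breaking outright. C3-N6 drops to a single bond, and C8-C1, a triple bond on the left, drops to a double bond. The step drawn here, read from left to right, is a 1,3-dipolar cycloaddition of a diazo compound to an alkyne.

The left side holds two molecules. In `C[Si](C)(C)[CH:3]=[N+:6]=[N-:5]`, C3 carries one hydrogen and the trimethylsilyl group and is joined to N6, which bears a formal positive charge; N5, the terminal nitrogen, bears a formal negative charge. In `[CH:8]#[CH:1]`, C1 and C8 each carry one hydrogen. C3 and N5 are the two ends of the three-atom unit, and C8 and C1 are the two carbons of the other partner. C3 bonds to C8 and N5 bonds to C1, so a ring closes. On the right, `C[Si](C)(C)[C@H:3]1[CH:8]=[CH:1][N:5]=[N:6]1` is a five-membered ring, running C3, N6, N5, C1, C8 and back to C3. Both formal charges are gone from the drawing. N6 and N5 stand joined by a double bond, as do C1 and C8, and each of these two carbons still carries its hydrogen. C3 now holds four single bonds: to silicon, to hydrogen, to N6 and to C8.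

Two conventions apply to everything that comes next. Read every energy as electronic energy at B3LYP-D3(BJ)/def2-SVP in the gas phase unless the sentence names something else, and every barrier as measured from the complex of the two partners. By bond order is meant the Wiberg bond order in the IAO basis. The path runs in one stage.

Along the climb, the pairs to watch are C3 with C8 and N5 with C1. Once 24% of the stretch of the path in which the bonds change lies behind, the electronic energy at B3LYP-D3(BJ)/def2-SVP in the gas phase has come to 16.2 kcal/mol above the complex of the two partners; C3-C8 measures 2.30 Å (bond order 0.25), N5-C1 measures 2.35 Å (0.21).

Where does the transition state lie? The transition state is reached at 30% of the stretch of the path in which the bonds change. How high does the energy stand there? The computed climb comes out as a barrier of 16.9 kcal/mol above the complex of the two partners, in electronic energy at B3LYP-D3(BJ)/def2-SVP in the gas phase. Beside it stands a barrier of 19.7 kcal/mol above the complex of the two partners, in electronic energy at ωB97M-V/def2-TZVP//B3LYP-D3(BJ)/def2-SVP in the gas phase. Is the transition state early or late? Early or late is judged here by the bond orders: on average the two forming bonds have come 26% of their way at the transition state (early under 40%, late over 60%), which makes it early; the place on the way, in per cent of the stretch, is a second measure.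

On the far side of the saddle point, the pairs to look at are again C3 with C8 and N5 with C1. Once 51% of the stretch of the path in which the bonds change lies behind, the electronic energy at B3LYP-D3(BJ)/def2-SVP in the gas phase has come to 7.9 kcal/mol above the complex of the two partners; C3-C8 measures 1.97 Å (bond order 0.67), N5-C1 measures 2.09 Å (0.57). At 51% of that stretch the path is not yet at its end: the energy there lies 60.9 kcal/mol above the minimum at the product end of the path. For the step as a whole, the calculation gives a reaction energy of -53.0 kcal/mol between the minima at the two ends of the path, in electronic energy at B3LYP-D3(BJ)/def2-SVP in the gas phase.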